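Start from the drawing: `CO[c:5]1[cH:2][cH:8]o[cH:4]1.FC(F)[CH:6]=[O:1]>>CO[C:5]1=[CH:2][C@@H:8]2O[C@H:4]1[C@@H:6](C(F)F)[O:1]2`. The five-membered ring of `CO[c:5]1[cH:2][cH:8]o[cH:4]1` holds one oxygen, and the two carbons bonded to that oxygen, C4 and C8, each carry a hydrogen. The methoxy group sits on C5, which is bonded to C4 and to C2. The partner `[O:1]=[CH:6]C(F)F` is an aldehyde: C6 bears the difluoromethyl group and is double-bonded to O1. Two bonds form, C4-C6 and C8-O1, and the ring oxygen ends up as a bridge in `CO[C:5]1=[CH:2][C@@H:8]2O[C@H:4]1[C@@H:6](C(F)F)[O:1]2`. In that product C5-C2 rises to a double bond and C6-O1 drops to a single bond.

The other member, `c1ccc(-[c:5]2[cH:2][cH:8]o[cH:4]2)cc1`, has a phenyl group on C5 in place of the methoxy group. The aldehyde and the two bonds that form stay as they are, and the product is `FC(F)[C@H:6]1[O:1][C@@H:8]2[CH:2]=[C:5](c3ccccc3)[C@H:4]1O2`. The change sits on C5, an atom that gains no new bond, bonded directly to C4, which does gain one. C8, the other carbon that gains a bond, is not bonded to C5.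

What does the swap do to the barrier? Does anything move at C4-C6, the new bond on the atom next to the group? And at C8-O1, the new bond at the other carbon?

The convention for the energies: unless something else is named, barriers are counted from the separated molecules and given in electronic energy, in the gas phase, at ωB97M-V/def2-TZVP//B3LYP-D3(BJ)/def2-SVP. In the calculation, from the methoxy member to the phenyl member the barrier in electronic energy above the separated molecules at ωB97M-V/def2-TZVP//B3LYP-D3(BJ)/def2-SVP in the gas phase goes up by 3.1 kcal/mol, from 11.8 kcal/mol to 14.9 kcal/mol.

Now each transition state, beginning at the group's end of the ring. The methoxy member has C4-C6 at 1.81 Å and C8-O1 at 2.15 Å at the transition state of the methoxy member, and the phenyl member has C4-C6 at 1.82 Å and C8-O1 at 2.10 Å at the transition state of the phenyl member. For how far each bond has come, the bond orders are of Wiberg's kind, in the IAO basis, at B3LYP-D3(BJ)/def2-SVP. On C4-C6 and on the progress of both bonds, the two members are about the same in the C4-C6 distance, the share of its change in bond order that C4-C6 has made and the share of its change in bond order that C8-O1 has made, all at the transition state. Then C8-O1, the bond away from the group: C8-O1 at the transition state of the methoxy member, 2.15 Å, is longer than that bond at the transition state of the phenyl member, 2.10 Å.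

Within each member, which of the two new bonds has come further? C4-C6 is further along than C8-O1 at the transition state of the methoxy member, and C4-C6 is further along than C8-O1 at the transition state of the phenyl member. Placed along the path, the transition state is central in both members.

Where does the step end? Computed for the two bridged products, the reaction energy in electronic energy between the separate, relaxed molecules of the two sides at ωB97M-V/def2-TZVP//B3LYP-D3(BJ)/def2-SVP in the gas phase for the phenyl member, -7.6 kcal/mol, is higher than that for the methoxy member, -11.4 kcal/mol.

For the same two structures the calculation also has a second pair of barriers, and there the barrier in electronic energy above the separated molecules at B3LYP-D3(BJ)/def2-SVP in the gas phase for the phenyl member, 11.9 kcal/mol, is higher than that for the methoxy member, 9.4 kcal/mol.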